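Groups first, in `C/[CH:6]=[C:5](O)\N=[C:8](\N)[O:4]N>>C[CH:6]([O:4]N)[C:5]1(O)N=[C:8]1N`: C6 carries a methyl group and one hydrogen and is double-bonded to C5; C5 carries a hydroxyl group and an unlabelled nitrogen; that nitrogen is double-bonded to C8, and C8 carries an amino group and O4, with a second amino group on O4. A carbon-carbon bond forms, a carbon-oxygen bond forms, a carbon-oxygen bond breaks and a carbon-carbon double bond becomes a single bond: this pattern the step shares with the other members of its class, steps that start from one molecule, all from a public data set, all recomputed alike. In the steps of one class the same bonds change and the same ones share an atom; the members have at most 10 non-hydrogen atoms.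

Note to self on the reactant `C/[CH:6]=[C:5](O)\N=[C:8](\N)[O:4]N`: it's an open chain, running from the methyl carbon through C6, C5 and the nitrogen to C8, and O4 links C8 to its amino group. O4 changes carbons in this step: the C8-O4 bond breaks and the C6-O4 bond forms. The C8-C5 bond forms between the two carbons flanking the nitrogen, and C5-C6 drops to a single bond. At the saddle point the reacting atoms C5, C6, O4 and C8 form a ring of four atoms. New in the product `C[CH:6]([O:4]N)[C:5]1(O)N=[C:8]1N`: a three-membered ring made of C5, C8 and the nitrogen. Outside that ring, C8 bears the amino group, and C5 bears the hydroxyl group and C6. C6 now bears the methyl group, its hydrogen and O4, with O4 still carrying its amino group.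

The geometries come from B3LYP-D3(BJ)/def2-SVP; the barriers, electronic energies in the gas phase, count from the minimum at the reactant end of the path. This step's barrier is 88.4 kcal/mol at B3LYP/def2-SVP and 87.9 kcal/mol at B3LYP-D3(BJ)/def2-SVP: it moves by -0.5 kcal/mol. The class's own record, 125 steps computed alike: a median move of -0.6 kcal/mol, eight of ten from -1.5 kcal/mol to +0.1 kcal/mol: this step lies inside that span. The class moves by -0.6 kcal/mol in the median, by less than its allowance; on a single step the median may help or not; the barrier at B3LYP-D3(BJ)/def2-SVP of a next step computed alike is estimated by its barrier at B3LYP/def2-SVP with the class's median added, give or take 0.9 kcal/mol: in the class itself that held for eight of ten or more of the steps. With nothing added this step's barriers at B3LYP/def2-SVP and at B3LYP-D3(BJ)/def2-SVP lie 0.5 kcal/mol apart; adding the median gives 87.8 kcal/mol and leaves 0.1 kcal/mol: within the allowance. This step is itself among the 125 steps counted.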